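`[H]/N=C([N:9]=C)/[C:5](C)=[CH:2]\O`

Notes to self, ring first: at the saddle point the reacting atoms form a ring of four atoms, and the ends that meet are C2 and N9. The step is `[H]/N=C([N:9]=C)/[C:5](C)=[CH:2]\O>>[H]/N=C1\[N+:9](=C)[C@@H:2](O)[C-:5]1C`.

Reading the reactant `[H]/N=C([N:9]=C)/[C:5](C)=[CH:2]\O`: C2 is the carbon that carries the hydroxyl group, and it is drawn with a double bond to C5, which carries a methyl group. C5 is joined to the imine carbon, and that carbon holds N9, which in turn has a double bond to a terminal methylene. In the step, C2-N9 forms. C5-C2 drops to a single bond. The product `[H]/N=C1\[N+:9](=C)[C@@H:2](O)[C-:5]1C` is drawn with a positive formal charge on N9 and a negative one on C5, and C2 is now a stereocentre with the hydroxyl group still attached.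

The geometries, meaning the saddle point and the minima on both sides, were optimised at B3LYP-D3(BJ)/def2-SVP; every other level here is a single point on them. Convention for everything below: energies are given in electronic energy at B3LYP-D3(BJ)/def2-SVP in the gas phase, unless something else is named, and a barrier is counted from the minimum at the reactant end of the path.

Questions to keep open while reading on. How much does the barrier move when the dispersion term is taken away? How much does it move on going to ωB97M-V/def2-TZVP? What do the barriers themselves come to?

Shifts come ahead of the absolute values. For the dispersion term, the calculation gives that at B3LYP-D3(BJ)/def2-SVP, in electronic energy, the D3(BJ) dispersion term moves the barrier, counted from the minimum at the reactant end of the path, by 0.7 kcal/mol, which counts as about the same. For the other level, the calculation gives that in electronic energy in the gas phase, the change from B3LYP-D3(BJ)/def2-SVP to ωB97M-V/def2-TZVP//B3LYP-D3(BJ)/def2-SVP moves the barrier, counted from the minimum at the reactant end of the path, by 0.4 kcal/mol, which counts as about the same.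

Now the barriers themselves, as the calculation gives them: with the saddle point and the minima on both sides kept as optimised at B3LYP-D3(BJ)/def2-SVP, the barrier in electronic energy above the minimum at the reactant end of the path in the gas phase comes to 55.6 kcal/mol at B3LYP-D3(BJ)/def2-SVP, 54.9 kcal/mol at B3LYP/def2-SVP and 56.0 kcal/mol at ωB97M-V/def2-TZVP.

Reaction energies, kept apart from the barriers. At the geometry's own level the calculation gives a reaction energy in electronic energy between the minima at the two ends of the path at B3LYP-D3(BJ)/def2-SVP in the gas phase that comes to 43.0 kcal/mol. With the dispersion term left out it gives a reaction energy in electronic energy between the minima at the two ends of the path at B3LYP/def2-SVP//B3LYP-D3(BJ)/def2-SVP in the gas phase that comes to 42.2 kcal/mol. The remaining single point gives a reaction energy in electronic energy between the minima at the two ends of the path at ωB97M-V/def2-TZVP//B3LYP-D3(BJ)/def2-SVP in the gas phase that comes to 42.5 kcal/mol.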